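How high is the barrier for `C[S@:7]([CH2:3][C:6](Cc1ccccc1)=[CH2:2])=[O:1]>>C[S:7][O:1][CH2:2][C:6](Cc1ccccc1)=[CH2:3]`, and how far does the number differ from one level of theory to another?

Start with the bonds that have to change: C2-O1 forms and C3-S7 breaks. Now read the two sides of the drawing atom by atom. On the left, S7 carries a methyl group, O1 and the methylene carbon C3. C3 is joined to C6, which bears the benzyl group and the terminal methylene carbon C2. On the right, O1 stands between S7 and C2. C6-C3 rises to a double bond. C2-C6 drops to a single bond, and S7-O1 drops to a single bond too. As drawn, from left to right, this step is a [2,3]-sigmatropic rearrangement of an allylic sulfoxide or selenoxide (the Mislow-Evans type). At the saddle point the reacting atoms S7, O1, C2, C6 and C3 form a ring of five atoms.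

That saddle point and the minima on both sides were optimised at B3LYP-D3(BJ)/def2-SVP, and every other level here is a single point on those geometries. Some questions are open. How high does the saddle point stand above the reactant? What do the other levels give for this same saddle point? Where does the product lie relative to the reactant? And how far does each barrier lie from the one at the geometry's own level?

Take the barriers now. Unless something else is named, barriers are counted from the reactant at its lowest located minimum and given in electronic energy, in the gas phase, at B3LYP-D3(BJ)/def2-SVP. For this step the calculation finds a barrier of 15.9 kcal/mol above the reactant at its lowest located minimum, in electronic energy at B3LYP-D3(BJ)/def2-SVP in the gas phase. The next level in line gives a barrier of 17.8 kcal/mol above the reactant at its lowest located minimum, in electronic energy at B3LYP-D3(BJ)/6-31G(d)//B3LYP-D3(BJ)/def2-SVP in the gas phase. A third level, with its own functional and basis set, gives the step a barrier of 29.3 kcal/mol above the reactant at its lowest located minimum, in electronic energy at ωB97M-V/def2-TZVP//B3LYP-D3(BJ)/def2-SVP in the gas phase.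

Now the product against the reactant, with the levels in the same order. The step as drawn has a reaction energy that comes to -7.6 kcal/mol between the reactant and the product, each at its lowest located minimum, in electronic energy at B3LYP-D3(BJ)/def2-SVP in the gas phase. Next stands a reaction energy that comes to -5.8 kcal/mol between the reactant and the product, each at its lowest located minimum, in electronic energy at B3LYP-D3(BJ)/6-31G(d)//B3LYP-D3(BJ)/def2-SVP in the gas phase. Then there is a reaction energy that comes to 1.4 kcal/mol between the reactant and the product, each at its lowest located minimum, in electronic energy at ωB97M-V/def2-TZVP//B3LYP-D3(BJ)/def2-SVP in the gas phase.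

How far apart do the barriers stand, then? Set against B3LYP-D3(BJ)/def2-SVP, B3LYP-D3(BJ)/6-31G(d)//B3LYP-D3(BJ)/def2-SVP raises the barrier, counted from the reactant at its lowest located minimum, by 1.9 kcal/mol; both barriers are in electronic energy in the gas phase. For the remaining level, set against B3LYP-D3(BJ)/def2-SVP, ωB97M-V/def2-TZVP//B3LYP-D3(BJ)/def2-SVP raises the barrier, counted from the reactant at its lowest located minimum, by 13.4 kcal/mol; both barriers are in electronic energy in the gas phase.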